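Which bonds change in this step, and what margin do I keep on a further step of its class?

Let us take it from the drawing, `C[C@@:8]1(c2ccncc2)[CH:2]=[CH:7][O:9]1>>C/[C:8](c1ccncc1)=[CH:2]/[CH:7]=[O:9]`, and look at the reacting atoms: C8 carries a methyl group and a pyridine ring, bound through the ring carbon opposite the pyridine nitrogen, while C2 and C7 each carry one hydrogen and O9 carries nothing beyond its two ring bonds. As drawn, from left to right, this step is a four-electron ring opening of a 2H-oxete.

The reactant, `C[C@@:8]1(c2ccncc2)[CH:2]=[CH:7][O:9]1`, is a four-membered ring of one oxygen and three carbons. In it, O9 is bonded to both C7 and C8, and the ring's double bond lies between C2 and C7. The product, `C/[C:8](=[CH:2]/[CH:7]=[O:9])c1ccncc1`, is an open chain, an unsaturated aldehyde. One bond is gone: O9-C8 breaks. No bond joins two atoms that were unbonded in the reactant, and the new feature of the product is a different placing of the double bonds. C2-C8 rises to a double bond, O9-C7 rises to a double bond, and C7-C2 drops to a single bond. C7 is now the aldehyde carbon, with O9 as its carbonyl oxygen. C8 is a stereocentre in the reactant and a double-bond carbon in the product, where the drawing places C7 trans to the methyl group.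

The energies are electronic, in the gas phase; the geometries come from B3LYP-D3(BJ)/def2-SVP and stay the same at both levels; a reaction energy is the difference between the reactant and the product, each at its lowest located minimum. For this step the calculation gives a reaction energy of -27.7 kcal/mol at B3LYP-D3(BJ)/def2-SVP and of -23.4 kcal/mol at ωB97M-V/def2-TZVP; the shift is +4.3 kcal/mol. Among the 319 steps counted for this class, the same change of level shifts the reaction energy by +4.3 kcal/mol in the median, by +2.6 kcal/mol to +5.8 kcal/mol in eight of ten; this step is among those counted and lies inside that span. On a further step of the class, its reaction energy at B3LYP-D3(BJ)/def2-SVP plus 4.3 kcal/mol stands for the one at ωB97M-V/def2-TZVP; the margin is 1.7 kcal/mol (how far the span above reaches from its median); it is the shift's spread that the margin measures: how near either level comes to the true value is another matter. On this step -27.7 kcal/mol plus 4.3 kcal/mol gives -23.4 kcal/mol, which is the value computed at ωB97M-V/def2-TZVP to the tenth.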